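`N[C:9](=O)[O:7]C[CH:6]=[CH2:1]`

In allyl carbamate the oxygen O7 joins the carbonyl carbon C9 to a methylene group, and that methylene stands next to the alkene carbon C6, with the terminal alkene carbon C1 beyond it: `N[C:9](=O)[O:7]C[CH:6]=[CH2:1]>>N[C:9](=O)[CH2:1][CH:6]1C[O:7]1`. The bonds that change in this step: a carbon-carbon bond forms, a carbon-oxygen bond forms, a carbon-oxygen bond breaks and a carbon-carbon double bond becomes a single bond; the members of its class, steps that start from one molecule, drawn from a public data set and recomputed here, share this pattern. In the steps of one class the same bonds change and the same ones share an atom; the members have at most 10 non-hydrogen atoms. C9 is the carbon of the carbamate group: it bears an amino group and a carbonyl oxygen, and O7 is its single-bonded oxygen. C6 bears one hydrogen and C1 bears two, and these two carbons share the double bond of the allyl unit. In the same step C9-O7 breaks, C9-C1 forms between the carbamate carbon and the terminal alkene carbon, C6-O7 forms between the oxygen and the inner alkene carbon, and C6-C1 drops to a single bond. At the saddle point the reacting atoms form a ring of four atoms, running C9, O7, C6, C1. The product is an epoxide with an amide side chain. Its three-membered ring holds O7, C6 and the former methylene carbon, and C1 is now a methylene group linking the ring carbon C6 to C9, the carbon of a primary amide. On geometries from B3LYP-D3(BJ)/def2-SVP throughout: electronic energies in the gas phase, with barriers from the minimum at the reactant end of the path. This step's barrier is 79.2 kcal/mol at B3LYP/def2-SVP and 77.4 kcal/mol at B3LYP-D3(BJ)/def2-SVP: it moves by -1.8 kcal/mol. In its class, 125 steps computed alike, the same change comes to -0.6 kcal/mol in the median and to between -1.5 kcal/mol and +0.1 kcal/mol in eight of ten: this step lies under the lower end of that span. Here the allowance outweighs the class's median move, -0.6 kcal/mol; take the barrier at B3LYP/def2-SVP of a next step computed alike and add the median of its class; the barrier at B3LYP-D3(BJ)/def2-SVP should lie within 0.9 kcal/mol of that: of the steps counted, eight of ten or more bear that out. This step itself: 79.2 kcal/mol at B3LYP/def2-SVP against 77.4 kcal/mol at B3LYP-D3(BJ)/def2-SVP, 1.8 kcal/mol apart; with the median added 78.6 kcal/mol, 1.2 kcal/mol apart: outside the allowance. This step is itself among the 125 steps counted.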